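How high is the barrier for the step drawn here, and how long are the two forming bonds at its transition state?

Let us begin with the drawn structures: `C(#C)CN1C(/C(=C\c2c3ccccc3n(c2)C[C:6]#[CH:3])c2c1cccc2)=O.C1CCC(CC1)[N:1]=[N+:4]=[N-:9]>>C1(/c2ccccc2N(CC#C)C1=O)=C\c1c2c(n(c1)C[c:6]1[n:1]([n:4][n:9][cH:3]1)C1CCCCC1)cccc2`

The drawing shows a cycloaddition of an azide to a terminal alkyne that gives the 1,5-triazole.

Take the labels in turn. The substrate carries two terminal alkyne arms, each joined to a ring nitrogen through a methylene group, and the labels mark the arm on the indole nitrogen. On that arm C6 is the inner alkyne carbon and C3 is the terminal one, bearing its hydrogen. In the azide, N1 bears the cyclohexyl ring, N4 is the central nitrogen and N9 is the terminal one. Two bonds form, C3-N9 and C6-N1. The product carries a new five-membered ring.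

Now consider what a forecaster made of this. The forecaster had the drawings, the bonds that change, the method and the questions, and no number. The forecaster judged the alkyne to be unactivated. It expected only a mild inductive pull from the methylene group. The forecaster expected a barrier typical of a simple azide and a simple alkyne. It reasoned that bending both partners would cost considerable energy. It expected early bond formation to repay only part of that cost. The forecaster expected the secondary cyclohexyl group to add a further cost in this regiochemistry. Turning to the geometry, the forecaster expected an asynchronous transition state. It expected C3-N9 to be the shorter forming bond, since N9 and C3 were unhindered. It expected C6-N1 to be the longer one, since that bond joined two substituted centres.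

Now for the calculation. Both energies and geometries were computed with a neural network potential, OrbMol v2. The potential approximates ωB97M-V/def2-TZVPD. A small network trained on like steps at the potential's target DFT level corrected geometries and energies alike. For the energies, the measure is gas-phase electronic energy, from the complex of the two partners.

This step carries an energy of reaction of -69.6 kcal/mol, from start to end of the path. Next comes a barrier of 24.3 kcal/mol. The blind guess of 22.0 kcal/mol for the barrier turned out 2.3 kcal/mol too low. One conformer and arrangement of the partners was followed, and a lower one may exist.

Let us look at the transition state itself. Wiberg bond orders and charges were taken from GFN2-xTB. The forming bonds carry a bond order of 0.30 for C3-N9 in the transition state and a bond order of 0.25 for C6-N1. Within the two partners stand a bond order of 2.58 for C6-C3, a bond order of 1.49 for N1-N4 and a bond order of 2.05 for N4-N9.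

A yardstick for the distances comes from the other side of the step: C3-N9 measuring 1.35 Å at the product end and C6-N1 measuring 1.35 Å at the end of the path. Against that, the calculation places C3-N9 measuring 2.11 Å at the saddle. The guess of 2.05 Å for C3-N9 turned out 0.06 Å too short. Then the other forming bond: the computed structure has C6-N1 of length 2.14 Å in the transition state. The guess of 2.30 Å for C6-N1 was 0.16 Å too long.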